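Two bonds change in `CN(C)C(=O)c1cccc[c:2]1[N+:8]#[C-:7]>>CN(C)C(=O)c1cccc[c:2]1[C:7]#[N:8]`: C2-C7 forms and C2-N8 breaks. As drawn, from left to right, this step is a rearrangement of an isocyanide to a nitrile.

What is the reactant? The molecule `[C-]#[N+]c1ccccc1C(=O)N(C)C` is a benzene ring of six carbons with two substituents on neighbouring ring carbons. One is a dimethylamide group, joined to the ring through its carbonyl carbon, with both methyl groups on the amide nitrogen. The other is the isocyano group. The remaining four ring carbons each carry a hydrogen.

How is the isocyano group attached? It is attached through nitrogen: C2 is the ring carbon bonded to N8, and N8 is triply bonded to the terminal carbon C7. As drawn, N8 carries a formal positive charge and C7 a formal negative one, while the molecule as a whole is neutral.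

What sits at the reacting atoms? C2 has two ring neighbours, and one of them bears the dimethylamide group. N8 has two neighbours, C2 and C7. C7 has N8 as its single neighbour.

What stays as drawn? The link between C7 and N8 is a triple bond on both sides of the arrow. The ring and the dimethylamide group keep all their bonds, and reactant and product are isomers.

What is new in the product? The molecule `CN(C)C(=O)c1cccc[c:2]1[C:7]#[N:8]` has a cyano group on the ring: C2 now bears C7, and N8 is the terminal atom, triply bonded to C7. The formal charges of the reactant are gone.

The geometries come from B3LYP-D3(BJ)/def2-SVP; the barriers, electronic energies in the gas phase, count from the reactant at its lowest located minimum. This step's barrier is 42.7 kcal/mol at B3LYP-D3(BJ)/def2-SVP and 39.9 kcal/mol at B3LYP-D3(BJ)/def2-TZVP: it moves by -2.8 kcal/mol. Among the 192 steps of its class computed alike the median move is -2.8 kcal/mol; between -3.4 kcal/mol and -2.5 kcal/mol lie eight of ten: this step lies inside that span. What to allow for on a next step of this class computed alike: 0.6 kcal/mol around the barrier at B3LYP-D3(BJ)/def2-SVP with the class's median added, as in eight of ten or more of these steps. For this step the sum is 39.9 kcal/mol and the barrier at B3LYP-D3(BJ)/def2-TZVP 39.9 kcal/mol: 0.0 kcal/mol apart, within the allowance.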